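`CCC1(C)C[C:5](=[O+:7][O-:8])C1`

Notes to self: one saddle point, many barriers. The starting material has a four-membered carbon ring. The reacting carbon, C5, is one of its atoms and has a methylene group on each side in the ring, while the ring carbon opposite carries a methyl and an ethyl group. C5 also carries two oxygens in a chain: O7 is doubly bonded to C5 and has the formal positive charge, and O8 at the end has the formal negative charge. The drawing: `CCC1(C)C[C:5](=[O+:7][O-:8])C1>>CCC1(C)C[C:5]2(C1)[O:7][O:8]2`. The step drawn here, read from left to right, is a closure of a carbonyl oxide to a dioxirane. Comparing the two sides, C5-O8 forms and C5-O7 drops to a single bond. The product has a three-membered ring of one carbon and two oxygens, and that carbon is shared with the four-membered ring.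

What do I need to pin down? How high is the climb to the saddle point? Does the number move when the kind of energy changes? Does it move when the level of theory changes? And where does the step end up?

Unless the sentence names something else, read every energy as electronic energy at ωB97M-V/def2-TZVP on geometries from B3LYP-D3(BJ)/def2-SVP in the gas phase and every barrier as measured from the reactant at its lowest located minimum. The saddle point stands at a barrier of 17.0 kcal/mol in electronic energy above the reactant at its lowest located minimum at ωB97M-V/def2-TZVP//B3LYP-D3(BJ)/def2-SVP in the gas phase.

Now the kinds of energy, one at a time. Zero-point energy is the vibrational energy that a molecule keeps even at absolute zero. Counting it, the step has a barrier of 16.1 kcal/mol in electronic energy with zero-point energy above the reactant at its lowest located minimum at ωB97M-V/def2-TZVP//B3LYP-D3(BJ)/def2-SVP in the gas phase. The barrier, counted from the reactant at its lowest located minimum, moves by 0.9 kcal/mol when electronic energy with zero-point energy takes the place of electronic energy at B3LYP-D3(BJ)/def2-SVP in the gas phase: the two values count as about the same.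

Enthalpy comes next, with a barrier of 15.8 kcal/mol in enthalpy above the reactant at its lowest located minimum at ωB97M-V/def2-TZVP//B3LYP-D3(BJ)/def2-SVP in the gas phase. The barrier, counted from the reactant at its lowest located minimum, falls by 1.2 kcal/mol when enthalpy takes the place of electronic energy at B3LYP-D3(BJ)/def2-SVP in the gas phase.

Then the harmonic free energy, which gives a barrier of 16.9 kcal/mol in free energy (harmonic, 1 atm) above the reactant at its lowest located minimum at ωB97M-V/def2-TZVP//B3LYP-D3(BJ)/def2-SVP in the gas phase. The barrier, counted from the reactant at its lowest located minimum, moves by 0.1 kcal/mol when free energy (harmonic, 1 atm) takes the place of electronic energy at B3LYP-D3(BJ)/def2-SVP in the gas phase: the two values count as about the same. Changing the standard state brings a barrier of 16.9 kcal/mol in free energy (harmonic, 1 M) above the reactant at its lowest located minimum at ωB97M-V/def2-TZVP//B3LYP-D3(BJ)/def2-SVP in the gas phase. The barrier, counted from the reactant at its lowest located minimum, moves by 0.1 kcal/mol when free energy (harmonic, 1 M) takes the place of electronic energy at B3LYP-D3(BJ)/def2-SVP in the gas phase: the two values count as about the same.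

Treating the low modes after Grimme gives a barrier of 16.6 kcal/mol in free energy (low modes after Grimme, 1 atm) above the reactant at its lowest located minimum at ωB97M-V/def2-TZVP//B3LYP-D3(BJ)/def2-SVP in the gas phase. The barrier, counted from the reactant at its lowest located minimum, moves by 0.4 kcal/mol when free energy (low modes after Grimme, 1 atm) takes the place of electronic energy at B3LYP-D3(BJ)/def2-SVP in the gas phase: the two values count as about the same. The same treatment at the other standard state gives a barrier of 16.6 kcal/mol in free energy (low modes after Grimme, 1 M) above the reactant at its lowest located minimum at ωB97M-V/def2-TZVP//B3LYP-D3(BJ)/def2-SVP in the gas phase. The barrier, counted from the reactant at its lowest located minimum, moves by 0.4 kcal/mol when free energy (low modes after Grimme, 1 M) takes the place of electronic energy at B3LYP-D3(BJ)/def2-SVP in the gas phase: the two values count as about the same.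

Second axis: the geometries stay put and only the level of theory changes. What does each level say? One set of structures, the saddle point and the minima on both sides as optimised at B3LYP-D3(BJ)/def2-SVP, gives a barrier in electronic energy above the reactant at its lowest located minimum in the gas phase of 19.7 kcal/mol at B3LYP-D3(BJ)/def2-SVP, 18.7 kcal/mol at B3LYP/6-31G(d), 19.0 kcal/mol at B3LYP-D3(BJ)/def2-TZVP, 19.5 kcal/mol at ωB97X-D/6-311+G(d,p) and 17.0 kcal/mol at ωB97M-V/def2-TZVP. Now each one against the level of the geometries. Set against B3LYP-D3(BJ)/def2-SVP, B3LYP/6-31G(d)//B3LYP-D3(BJ)/def2-SVP moves the barrier, counted from the reactant at its lowest located minimum, by 1.0 kcal/mol: the two values count as about the same; both barriers are in electronic energy in the gas phase. Set against B3LYP-D3(BJ)/def2-SVP, B3LYP-D3(BJ)/def2-TZVP//B3LYP-D3(BJ)/def2-SVP moves the barrier, counted from the reactant at its lowest located minimum, by 0.7 kcal/mol: the two values count as about the same; both barriers are in electronic energy in the gas phase. Set against B3LYP-D3(BJ)/def2-SVP, ωB97X-D/6-311+G(d,p)//B3LYP-D3(BJ)/def2-SVP moves the barrier, counted from the reactant at its lowest located minimum, by 0.2 kcal/mol: the two values count as about the same; both barriers are in electronic energy in the gas phase.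

Last question: where does the closure lead?

The step has a -21.4 kcal/mol reaction energy in electronic energy between the minima at the two ends of the path at B3LYP-D3(BJ)/def2-SVP in the gas phase. The closure has a -25.2 kcal/mol reaction energy in electronic energy between the minima at the two ends of the path at ωB97M-V/def2-TZVP//B3LYP-D3(BJ)/def2-SVP in the gas phase.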